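Start with the structures: `COC(=O)[C@:3]12C[C@H](SC)[C@H:4]([CH:1]=[CH:8]1)[O:6][C:5]2=O>>COC(=O)[C:3]1=[CH:8][CH:1]=[CH:4][C@@H](SC)C1.O=[C:5]=[O:6]`. What sits on the reacting atoms? C3 is a quaternary ring carbon: it bears the ester group and is bonded to C5, the carbonyl carbon of the lactone bridge, and to C8 of the ring double bond. C4 carries O6, the ring oxygen of that bridge, and a neighbouring carbon of C4 holds the methylthio group.

As drawn, from left to right, this step is a retro-Diels-Alder loss of carbon dioxide from the bicyclic adduct of a 2-pyrone and an alkene.

Which bonds have to change? C3-C5 breaks and C4-O6 breaks. C3-C8 rises to a double bond, C1-C4 rises to a double bond, C8-C1 drops to a single bond, and O6-C5 rises to a double bond.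

What should that cost? The forecaster reasoned that the price would lie in breaking a carbon-carbon and a carbon-oxygen bond at once. The cyclic array of the transition state should help, and the ester group on C3 should help as it comes into conjugation with the emerging diene. The forecaster judged that carbon dioxide and a diene conjugated to the ester would leave the products downhill in electronic energy.

Those are reasons, and a sceptic still wants the number. A barrier needs its terms stated, and here what follows is electronic energy at ωB97M-V/def2-TZVP on geometries from B3LYP-D3(BJ)/def2-SVP in the gas phase wherever nothing else is named, with each barrier counted from the reactant at its lowest located minimum. For the height of the saddle point, the calculation arrives at a barrier in electronic energy above the reactant at its lowest located minimum at ωB97M-V/def2-TZVP//B3LYP-D3(BJ)/def2-SVP in the gas phase that comes to 34.1 kcal/mol. The blind forecast of 31.0 kcal/mol for the barrier in electronic energy above the reactant at its lowest located minimum at ωB97M-V/def2-TZVP//B3LYP-D3(BJ)/def2-SVP in the gas phase came out 3.1 kcal/mol too low.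

How much of that number belongs to the method? Keeping the structures of the saddle point and of the minima on both sides as B3LYP-D3(BJ)/def2-SVP gave them, the barrier in electronic energy above the reactant at its lowest located minimum in the gas phase is 26.4 kcal/mol at B3LYP-D3(BJ)/def2-SVP, 24.3 kcal/mol at B3LYP-D3(BJ)/def2-TZVP, 35.7 kcal/mol at M06-2X/6-31G(d), 31.6 kcal/mol at PBE0-D3(BJ)/def2-SVP and 34.1 kcal/mol at ωB97M-V/def2-TZVP. What does each change do to the number from the geometry's own level? Set against B3LYP-D3(BJ)/def2-SVP, B3LYP-D3(BJ)/def2-TZVP//B3LYP-D3(BJ)/def2-SVP lowers the barrier, counted from the reactant at its lowest located minimum, by 2.1 kcal/mol, both in electronic energy in the gas phase. Next, set against B3LYP-D3(BJ)/def2-SVP, M06-2X/6-31G(d)//B3LYP-D3(BJ)/def2-SVP raises the barrier, counted from the reactant at its lowest located minimum, by 9.3 kcal/mol, both in electronic energy in the gas phase. Then, set against B3LYP-D3(BJ)/def2-SVP, PBE0-D3(BJ)/def2-SVP//B3LYP-D3(BJ)/def2-SVP raises the barrier, counted from the reactant at its lowest located minimum, by 5.2 kcal/mol, both in electronic energy in the gas phase.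

What of a surrounding medium, the last thing varied here? Going from the gas phase to a conductor-like polarizable continuum model of acetonitrile at B3LYP-D3(BJ)/def2-SVP, in electronic energy, lowers the barrier, counted from the reactant at its lowest located minimum, by 1.8 kcal/mol. A second model of the same solvent brings its own figure: going from the gas phase to the SMD (solvation model based on density) continuum model of acetonitrile at B3LYP-D3(BJ)/def2-SVP, in electronic energy, lowers the barrier, counted from the reactant at its lowest located minimum, by 1.5 kcal/mol. The other solvent comes next: going from the gas phase to a conductor-like polarizable continuum model of toluene at B3LYP-D3(BJ)/def2-SVP, in electronic energy, moves the barrier, counted from the reactant at its lowest located minimum, by 0.9 kcal/mol, which counts as about the same. Its second model closes the list: going from the gas phase to the SMD (solvation model based on density) continuum model of toluene at B3LYP-D3(BJ)/def2-SVP, in electronic energy, moves the barrier, counted from the reactant at its lowest located minimum, by 0.7 kcal/mol, which counts as about the same.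

One question remains: where does the step lead? The step has a reaction energy in electronic energy between the minima at the two ends of the path at ωB97M-V/def2-TZVP//B3LYP-D3(BJ)/def2-SVP in the gas phase that comes to -11.7 kcal/mol. The same path also has a reaction energy in electronic energy between the minima at the two ends of the path at B3LYP-D3(BJ)/def2-SVP in the gas phase that comes to -17.4 kcal/mol. The separated molecules have a reaction energy in electronic energy between the separate, relaxed molecules of the two sides at ωB97M-V/def2-TZVP//B3LYP-D3(BJ)/def2-SVP in the gas phase that comes to -8.0 kcal/mol. The blind forecast of -12.0 kcal/mol for the reaction energy in electronic energy between the separate, relaxed molecules of the two sides at ωB97M-V/def2-TZVP//B3LYP-D3(BJ)/def2-SVP in the gas phase came out 4.0 kcal/mol too low.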